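In the reactant `COc1ccc(/[CH:5]=[CH:6]/[CH2:4][O:3][C:8](C(Cl)(Cl)Cl)=[NH:7])cc1`, C5 carries one hydrogen and an aryl ring with a methoxy group in the para position. C5 is double-bonded to C6, and the alkene is drawn trans. C6 holds one hydrogen and is joined to C4, a methylene carbon. C4 is bonded to O3, which links it to C8. C8 bears a trichloromethyl group and a double bond to N7, and N7 carries one hydrogen. The product is `COc1ccc([C@@H:5]([CH:6]=[CH2:4])[NH:7][C:8](C(Cl)(Cl)Cl)=[O:3])cc1`. The step drawn here, read from left to right, is a [3,3]-sigmatropic rearrangement of an allylic imidate to an amide (the Overman type).

The two atoms that become bonded, N7 and C5, stand at the two ends of the chain that runs through C8, O3, C4 and C6. N7-C5 forms, joining the nitrogen to the carbon that bears the aryl ring. O3-C4 breaks, and the methylene carbon parts from the oxygen. Within the imidate unit, C8-O3 rises to a double bond and N7-C8 drops to a single bond. Within the carbon chain, C4-C6 rises to a double bond and C6-C5 drops to a single bond. At the saddle point the reacting atoms form a ring of six atoms, a chair. The product is new in two places: an amide, with N7 on C5 and O3 as the carbonyl oxygen on C8, and a vinyl group, with C4 as its methylene end. C5 is a stereocentre, drawn as one hand.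

In this class one molecule passes through the saddle point; level, geometries and harmonic frequencies: B3LYP-D3(BJ)/def2-SVP, gas phase; both barriers count from the reactant at its lowest located minimum. At absolute zero the vibrations still hold energy, the zero-point energy; its change up to the saddle point corrects the electronic barrier. The electronic barrier of this step, 27.9 kcal/mol, becomes 26.2 kcal/mol with zero-point energy: the correction amounts to -1.7 kcal/mol. 226 steps counted for the class: a median correction of -1.2 kcal/mol, four in five between -1.7 kcal/mol and -0.9 kcal/mol; this step's correction lies at the lower end of that range. An estimate for a further step of the class: its electronic barrier with 1.2 kcal/mol taken off, give or take 0.5 kcal/mol; at least four counted steps in five bear that out. Here: 27.9 kcal/mol less 1.2 kcal/mol leaves 26.7 kcal/mol, against 26.2 kcal/mol computed: 0.5 kcal/mol apart, inside the margin.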